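`C=[C:5]=[NH:9].C=[C:4]([O:8]C)[CH3:7]`

The carbon C5 stands in the middle of a cumulated chain: a methylene group sits on one side of it, and N9, which bears one hydrogen, sits on the other. Its partner has three groups on C4: a methylene group, the methoxy group through O8, and the methyl carbon C7, which carries H7 among its three hydrogens. The reaction as drawn is `C=[C:5]=[NH:9].C=[C:4]([O:8]C)[CH3:7]>>C=[C:5]([NH2:9])[O:8]C.C=[C:4]=[CH2:7]`. Two bonds form, H7-N9 and O8-C5, and two break, C7-H7 and C4-O8. The methoxy group passes from C4 to C5, and H7 passes from C7 to N9. In the same step, C7-C4 rises to a double bond and N9-C5 drops to a single bond. What remains of the ether is allene, `C=[C:4]=[CH2:7]`, beside `C=[C:5]([NH2:9])[O:8]C`, in which C5 bears both the methoxy group and an amino group. In the transition state the six atoms C7, H7, N9, C5, O8 and C4 form a ring.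

From these structures one would expect O8, with its lone pairs, to attack C5 as the electrophilic site of the chain, and that attack should build oxonium character on O8 and weaken C4-O8. The forecaster reasoned that C4 could then be rescued only by becoming the central carbon of allene, and that this would demand the departure of H7 from C7. N9 should turn basic only after the attack on C5 had shifted the cumulated double bond toward it. The forecaster expected H7 to be in flight, with C7-H7 changing before H7-N9. The forecaster concluded that the oxygen attack and the hydrogen transfer would be out of step, and that the path would run in two stages. The first stage should see the oxygen shuttle and C4-O8 give way, and the second should see H7 complete its move to N9. The forecaster argued that the step would break a strong C4-O8 bond and C7-H7 to yield a cumulene, and that it would be endothermic. A step of that kind should have a late transition state, close to the product geometry. The forecaster judged the height of the barrier from a heavy-atom bond that would break in a closed ring with no charge stabilisation.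

Now the path from the reactant end. Energies are given in electronic energy at B3LYP-D3(BJ)/def2-SVP in the gas phase, unless something else is named, and a barrier is counted from the complex of the two partners. The bond orders are of Wiberg's kind, in the IAO basis. The atoms to watch are O8, set between C4 and C5, and H7, set between C7 and N9. 25% into the stretch of the path in which the bonds change, the electronic energy at B3LYP-D3(BJ)/def2-SVP in the gas phase stands at 41.5 kcal/mol above the complex of the two partners; H7-N9 is 2.01 Å long (bond order 0.04), O8-C5 is 1.80 Å long (0.34), C7-H7 is 1.10 Å long (0.89), C4-O8 is 1.41 Å long (0.93).

Where on this stretch does the energy peak? The transition state lies at 56% of the stretch of the path in which the bonds change. The climb to that saddle point comes out as a barrier of 67.3 kcal/mol in electronic energy above the complex of the two partners at B3LYP-D3(BJ)/def2-SVP in the gas phase, and, beside it, a barrier of 71.8 kcal/mol in electronic energy above the complex of the two partners at ωB97M-V/def2-TZVP//B3LYP-D3(BJ)/def2-SVP in the gas phase. On its height, the blind forecast of 50.0 kcal/mol for the barrier in electronic energy above the complex of the two partners at B3LYP-D3(BJ)/def2-SVP in the gas phase came out 17.3 kcal/mol too low.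

How far has each bond come at this saddle point? At the transition state, O8-C5 is further along than C4-O8, and at the transition state, H7-N9 is further along than C4-O8. C7-H7 is further along than C4-O8 at the transition state. C7-H7 and H7-N9 are about equally far along at the transition state. For the place of the saddle point on the path, the blind forecast that the transition state would be late does not hold: judged by how far the bond changes have come, the transition state is central.

How do the two bonds at H7 run along the path? C7-H7 reaches half of its change at 54% of the stretch of the path in which the bonds change, and H7-N9 reaches half of its change at 55% of that stretch. The blind forecast that C7-H7 would change before H7-N9 along the path does not hold: along the path C7-H7 and H7-N9 change together. And the two bonds at O8? O8-C5 reaches half of its change at 37% of the stretch of the path in which the bonds change, and C4-O8 reaches half of its change at 71% of that stretch. The blind forecast that C4-O8 would give way before H7 completed its move to N9 does not hold: along the path C4-O8 changes after H7-N9. Regarding the course of the path as a whole, the blind forecast that the path would run in two stages does not hold: the path has a single stage.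

Past the saddle point, the same four bonds remain the ones to read. 74% into the stretch of the path in which the bonds change, the electronic energy at B3LYP-D3(BJ)/def2-SVP in the gas phase stands at 59.3 kcal/mol above the complex of the two partners; H7-N9 is 1.04 Å long (bond order 0.78), O8-C5 is 1.42 Å long (0.92), C7-H7 is 1.87 Å long (0.10), C4-O8 is 1.69 Å long (0.49). The point at 74% of that stretch is not the path's end: its energy stands 49.0 kcal/mol above the minimum at the product end of the path. The step carries a 10.3 kcal/mol reaction energy in electronic energy between the minima at the two ends of the path at B3LYP-D3(BJ)/def2-SVP in the gas phase.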